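Look at what the forecaster had on the desk: the structures, the bonds that change, the level, the medium and the question, and not one number from the calculation. You get the same view: `CC(C)(C)/[CH:8]=[CH:6]/[CH2:4][S@@:1](C)=[O:3]>>CC(C)(C)[C@H:8]([O:3][S:1]C)[CH:6]=[CH2:4]`. As drawn, from left to right, this step is a [2,3]-sigmatropic rearrangement of an allylic sulfoxide or selenoxide (the Mislow-Evans type).

Read the left side with me. C4 is a methylene carbon bonded to S1, and S1 also carries a methyl group and O3. C4 is joined to C6, and C6 is double-bonded to C8, which bears the tert-butyl group. On the right, O3 sits on C8, S1 hangs on O3, and the double bond runs between C6 and C4. Which bonds must change? C8-O3 forms and C4-S1 breaks, C6-C4 rises to a double bond, and C8-C6 and S1-O3 each drop to a single bond. The five atoms S1, O3, C8, C6 and C4 make up the ring of the transition state.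

What could you make of that with no computer? The forecaster reasoned that the step would trade an internal alkene for a terminal one. It also reasoned that a strongly polarised sulfur-oxygen bond would give way to a weaker link. The forecaster concluded that the forward direction should be uphill, which should pull the transition state toward the product side. The tert-butyl group on C8 was expected to stand in the way of the incoming oxygen and add to the barrier. The forecaster pictured the breaking bond as strongly stretched and the forming bond as already fairly short. It guessed one figure for the barrier and one length for each of the two bonds. It concluded that the transition state should be late rather than central.

Now to the calculation: what follows is free energy (low modes after Grimme, 1 atm) at ωB97M-V/def2-TZVP on geometries from B3LYP-D3(BJ)/def2-SVP in the gas phase wherever nothing else is named, with each barrier counted from the reactant at its lowest located minimum. How high is the climb? The calculation gives a 23.5 kcal/mol barrier in free energy (low modes after Grimme, 1 atm) above the reactant at its lowest located minimum at ωB97M-V/def2-TZVP//B3LYP-D3(BJ)/def2-SVP in the gas phase. The blind forecast of 25.0 kcal/mol for the barrier in free energy (low modes after Grimme, 1 atm) above the reactant at its lowest located minimum at ωB97M-V/def2-TZVP//B3LYP-D3(BJ)/def2-SVP in the gas phase was 1.5 kcal/mol too high, which counts as a hit.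

Next, the breaking bond. You begin with C4-S1 at 1.90 Å at the reactant end of the path, and the optimised structure of the saddle point has C4-S1 at 2.48 Å at the transition state. The forecast of 2.35 Å for C4-S1 was 0.13 Å too short, which counts as a hit.

What about the new bond? The product has C8-O3 at 1.44 Å at the product end of the path, and the saddle point has C8-O3 at 2.09 Å at the transition state. The forecast of 2.05 Å for C8-O3 was 0.04 Å too short, which counts as a hit.

One more scale is needed for the last question. The charges are IAO charges and the bond orders are of Wiberg's kind, in the IAO basis, at B3LYP-D3(BJ)/def2-SVP. What happens to the sulfur-oxygen pair on the way up? S1 carries 1.02 e on S1 at the reactant end of the path and then 0.66 e on S1 at the transition state. O3 carries -0.87 e on O3 at the reactant end of the path and then -0.71 e on O3 at the transition state.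

Turn now to the bonds themselves. The two bonds being made and broken show a bond order of 0.34 for C8-O3 and a bond order of 0.34 for C4-S1. The other three bonds of the ring show a bond order of 1.49 for C6-C4, a bond order of 1.43 for C8-C6 and a bond order of 1.15 for S1-O3.

How far has each bond come on its own scale? C8-O3 stands at 35% of its change in bond order, and C4-S1 stands at 57% of its change in bond order. At the transition state, C4-S1 is further along than C8-O3. On average the two forming and breaking bonds stand at 46% of their change in bond order at the transition state. The blind forecast that the transition state would be late does not hold: this is a central transition state.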